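In the six-membered ring of `C[C:4]1=[C:2](c2ccc(F)cc2)[CH2:3][O:8][S@@:6](=O)[CH2:5]1`, a para-fluorophenyl group sits on C2 and a methyl group on C4, and these two carbons carry the ring's double bond. The methylene carbons C3 and C5 stand on either side of that unit. C3 is joined to the ring oxygen O8, and C5 is joined to the sulfur S6, which also bears a doubly bonded oxygen. O8 and S6 are bonded to each other, so the ring runs C2, C3, O8, S6, C5, C4. Neither methylene carbon carries a substituent, and the fluorine stands on the para position of the aryl ring.

The reaction in view is `C[C:4]1=[C:2](c2ccc(F)cc2)[CH2:3][O:8][S@@:6](=O)[CH2:5]1>>C[C:4]([C:2](c1ccc(F)cc1)=[CH2:3])=[CH2:5].O=[S:6]=[O:8]`. C5-S6 breaks and C3-O8 breaks in the same step, and the ring comes apart into the diene `[CH2:5]=[C:4](C)[C:2](=[CH2:3])c1ccc(F)cc1` and sulfur dioxide, `O=[S:6]=[O:8]`. As drawn, C5-C4 and C2-C3 each rise to a double bond, C4-C2 drops to a single bond, and O8-S6 rises to a double bond.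

Both paths break these same bonds, and they go by the names endo and exo. The reactant of the endo path is drawn as `C[C:4]1=[C:2](c2ccc(F)cc2)[CH2:3][O:8][S@@:6](=O)[CH2:5]1`, and that of the exo path as `C[C:4]1=[C:2](c2ccc(F)cc2)[CH2:3][O:8][S@:6](=O)[CH2:5]1`. The two drawings differ in the configuration at S6 alone: they are mirror images, and either enantiomer can take either path.

The forecaster reasoned that the two transition states would differ only in whether the sulfinyl oxygen lay over the developing diene or away from it. It reasoned that the sulfur lone pair would repel the filling pi system of the diene. The forecaster argued that the polarized sulfur-oxygen bond would offer a stabilizing contact with the developing pi density, and that this contact would belong to the endo arrangement. The aryl group on C2 and the methyl group on C4 should hardly discriminate between the two, and the remote fluorine should matter even less. The forecaster expected that the endo path would have the lower barrier. The forecaster judged that the size of the gap would rest on this one interaction.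

The energies come next. Energies are given in electronic energy at ωB97M-V/def2-TZVP//B3LYP-D3(BJ)/def2-SVP in the gas phase, unless something else is named, and a barrier is counted from the reactant at its lowest located minimum. The blind forecast that the endo path would have the lower barrier holds: the barrier in electronic energy above the reactant at its lowest located minimum at ωB97M-V/def2-TZVP//B3LYP-D3(BJ)/def2-SVP in the gas phase on the exo path, 26.9 kcal/mol, is higher than that on the endo path, 22.8 kcal/mol. On the size of the gap, the blind forecast of 1.5 kcal/mol for the gap by which the endo path would lie below the other, both barriers taken in electronic energy above the reactant at its lowest located minimum at ωB97M-V/def2-TZVP//B3LYP-D3(BJ)/def2-SVP in the gas phase, came out 2.6 kcal/mol too small. The barrier in electronic energy above the reactant at its lowest located minimum at ωB97M-V/def2-TZVP//B3LYP-D3(BJ)/def2-SVP in the gas phase of the exo path lies 4.1 kcal/mol above that of the endo path, and the endo path is favoured over the exo path, of the paths computed. Beside these stands a second pair of barriers: the barrier in electronic energy above the reactant at its lowest located minimum at B3LYP-D3(BJ)/def2-SVP in the gas phase on the exo path, 21.3 kcal/mol, is higher than that on the endo path, 17.9 kcal/mol.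

Both paths end in the same two molecules. The reaction energy in electronic energy between the separate, relaxed molecules of the two sides at ωB97M-V/def2-TZVP//B3LYP-D3(BJ)/def2-SVP in the gas phase on the endo path, 10.4 kcal/mol, and that on the exo path, 10.4 kcal/mol, are about the same.

The saddle points remain to be compared. At each of them the reacting atoms form a ring of six atoms, and the transition state is central in both paths. The bond orders are of Wiberg's kind, in the IAO basis, at B3LYP-D3(BJ)/def2-SVP. How far have the two breaking bonds come at each saddle point? The mean share of their change in bond order that the two breaking bonds have made at the endo transition state, 54%, and that at the exo transition state, 55%, are about the same. Synchronicity is a separate measure of the same two bonds. The synchronicity at the exo transition state, 0.96, is larger than that at the endo transition state, 0.90.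

Next come the two distances, beginning with the carbon-oxygen bond. C3-O8 at the exo transition state, 1.96 Å, is shorter than that bond at the endo transition state, 2.00 Å. For the carbon-sulfur bond, C5-S6 at the exo transition state, 2.32 Å, is longer than that bond at the endo transition state, 2.21 Å.

Does the barrier go along with the C5-S6 distance at the transition state?

In this pair the lower barrier in electronic energy above the reactant at its lowest located minimum at ωB97M-V/def2-TZVP//B3LYP-D3(BJ)/def2-SVP in the gas phase goes with the shorter C5-S6 distance at the transition state.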